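Start with the drawing: `C[N:8]([SiH3:1])[C:9](c1cc(F)cc(F)c1)=[O:7]>>C/[N:8]=[C:9](\c1cc(F)cc(F)c1)[O:7][SiH3:1]`. As drawn, from left to right, this step is a 1,3-shift of a silyl group from nitrogen to oxygen.

Groups on the reacting atoms in the reactant, `C[N:8]([SiH3:1])[C:9](=[O:7])c1cc(F)cc(F)c1`, as drawn: N8 carries a methyl group, the silyl group and C9, and it has no hydrogen. Si1 carries three hydrogens, and N8 is its one neighbour that is not hydrogen. C9 is the carbonyl carbon of an amide, with a double bond to O7, a single bond to N8 and a single bond to an aromatic ring. That ring is a benzene ring with two fluorines, both meta to the ring carbon attached to C9, one on each side. O7 is terminal and bears nothing but C9.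

The methyl group and the aromatic ring are bystanders: each keeps its one bond to the reacting atoms. Four bonds among Si1, O7, N8 and C9 change. Si1-O7 forms and Si1-N8 breaks. Between the same atoms, N8-C9 rises to a double bond and C9-O7 drops to a single bond. No atom is added or lost, and neither side carries a formal charge, so the two structures are isomers.

The product, `C/[N:8]=[C:9](/[O:7][SiH3:1])c1cc(F)cc(F)c1`, is a silyl imidate. New in it are the Si1-O7 bond and the N8-C9 double bond. N8 now bears the methyl group and C9, and O7 bears Si1 and C9. Across the N8-C9 double bond, as drawn, the methyl group stands trans to O7 and cis to the aromatic ring.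

Counted from the reactant at its lowest located minimum: electronic energies, gas phase, geometries from B3LYP-D3(BJ)/def2-SVP throughout. At B3LYP/def2-SVP this step's barrier is 11.2 kcal/mol, at B3LYP-D3(BJ)/def2-SVP 12.2 kcal/mol: a move by +1.0 kcal/mol. Eight of ten of the 137 steps of its class computed alike show a move between +0.6 kcal/mol and +1.5 kcal/mol, with a median of +1.0 kcal/mol: this step lies inside that span. Add the class's median to a barrier at B3LYP/def2-SVP: in eight of ten or more of these steps the sum lay within 0.5 kcal/mol of the barrier at B3LYP-D3(BJ)/def2-SVP; on a next step of the class allow for as much. For this step the sum is 12.2 kcal/mol and the barrier at B3LYP-D3(BJ)/def2-SVP 12.2 kcal/mol: 0.0 kcal/mol apart, within the allowance; without the median added the miss is 1.0 kcal/mol; this step is itself among the 137 steps counted.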